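Before any number, what do the drawings themselves show? The reaction is `C/[C:9](C1CC1)=[S+:5]\[O-:6].C[C:2]#[C:4]Br>>C[C@:9]1(C2CC2)[S:5][O:6][C:2](C)=[C:4]1Br`. C9 carries a methyl group and a cyclopropyl group and is double-bonded to S5, which bears O6. In the alkyne, C4 carries the bromine and C2 carries a methyl group. As drawn, from left to right, this step is a 1,3-dipolar cycloaddition of a sulfine (a thiocarbonyl oxide) to an alkyne. What has to change? C9-C4 and O6-C2 are the new bonds, C9-S5 drops to a single bond, and C4-C2 drops to a double bond. The product is drawn with a ring of five atoms.

What would one expect from these structures alone? The methyl and cyclopropyl groups on C9 should make the approach of the alkyne awkward and should raise the barrier. The forecaster reasoned that the cyclopropyl group would stabilise positive character developing at C9. The forecaster thought that an alkyne would be less reactive than an alkene because its linear geometry would have to bend. The forecaster reasoned that two pi bonds would be traded for two new sigma bonds. It expected that exchange to be clearly favourable despite the weak sulfur-oxygen single bond in the ring.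

Any number needs a convention. What follows is electronic energy at ωB97M-V/def2-TZVP on geometries from B3LYP-D3(BJ)/def2-SVP in the gas phase wherever nothing else is named, with each barrier counted from the separated molecules. How high, then, is the saddle point? The calculation arrives at a barrier of 21.9 kcal/mol in electronic energy above the separated molecules at ωB97M-V/def2-TZVP//B3LYP-D3(BJ)/def2-SVP in the gas phase. The blind forecast of 21.0 kcal/mol for the barrier in electronic energy above the separated molecules at ωB97M-V/def2-TZVP//B3LYP-D3(BJ)/def2-SVP in the gas phase came out 0.9 kcal/mol too low, which counts as a hit.

Is that bare figure the barrier a sceptic should quote? The next rung is a barrier of 22.9 kcal/mol in electronic energy with zero-point energy above the separated molecules at ωB97M-V/def2-TZVP//B3LYP-D3(BJ)/def2-SVP in the gas phase. After it comes a barrier of 22.3 kcal/mol in enthalpy above the separated molecules at ωB97M-V/def2-TZVP//B3LYP-D3(BJ)/def2-SVP in the gas phase. The harmonic treatment then yields a barrier of 35.3 kcal/mol in free energy (harmonic, 1 atm) above the separated molecules at ωB97M-V/def2-TZVP//B3LYP-D3(BJ)/def2-SVP in the gas phase. How much hangs on the soft vibrations? The treatment of low modes after Grimme places the entropy of each vibration between that of a harmonic oscillator and that of a free rotor, closer to the rotor the softer the vibration, and leaves zero-point energy and enthalpy harmonic. That treatment leads to a barrier of 35.9 kcal/mol in free energy (low modes after Grimme, 1 atm) above the separated molecules at ωB97M-V/def2-TZVP//B3LYP-D3(BJ)/def2-SVP in the gas phase. The standard state is the remaining choice, with a barrier of 33.4 kcal/mol in free energy (harmonic, 1 M) above the separated molecules at ωB97M-V/def2-TZVP//B3LYP-D3(BJ)/def2-SVP in the gas phase. Its counterpart with the low-mode treatment is a barrier of 34.0 kcal/mol in free energy (low modes after Grimme, 1 M) above the separated molecules at ωB97M-V/def2-TZVP//B3LYP-D3(BJ)/def2-SVP in the gas phase.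

What do other levels say about the same structures? Keeping the structures of the saddle point and of the minima on both sides as B3LYP-D3(BJ)/def2-SVP gave them, the barrier in electronic energy above the separated molecules in the gas phase is 12.4 kcal/mol at B3LYP-D3(BJ)/def2-SVP, 22.3 kcal/mol at B3LYP/6-31G(d), 19.9 kcal/mol at PBE0-D3(BJ)/def2-TZVP, 18.6 kcal/mol at ωB97X-D/def2-SVP and 21.9 kcal/mol at ωB97M-V/def2-TZVP. Each can be set against the level of the geometry. Taking the smallest basis first, in electronic energy in the gas phase, the change from B3LYP-D3(BJ)/def2-SVP to B3LYP/6-31G(d)//B3LYP-D3(BJ)/def2-SVP raises the barrier, counted from the separated molecules, by 9.9 kcal/mol (this shift includes the effect of dropping the dispersion correction). Next, in electronic energy in the gas phase, the change from B3LYP-D3(BJ)/def2-SVP to PBE0-D3(BJ)/def2-TZVP//B3LYP-D3(BJ)/def2-SVP raises the barrier, counted from the separated molecules, by 7.6 kcal/mol. Finally, in electronic energy in the gas phase, the change from B3LYP-D3(BJ)/def2-SVP to ωB97X-D/def2-SVP//B3LYP-D3(BJ)/def2-SVP raises the barrier, counted from the separated molecules, by 6.2 kcal/mol.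

What does a surrounding medium do? Going from the gas phase to a conductor-like polarizable continuum model of toluene at B3LYP-D3(BJ)/def2-SVP, in electronic energy, raises the barrier, counted from the separated molecules, by 1.8 kcal/mol, and going from the gas phase to the SMD (solvation model based on density) continuum model of toluene at B3LYP-D3(BJ)/def2-SVP, in electronic energy, raises the barrier, counted from the separated molecules, by 2.2 kcal/mol. For acetonitrile, going from the gas phase to a conductor-like polarizable continuum model of acetonitrile at B3LYP-D3(BJ)/def2-SVP, in electronic energy, raises the barrier, counted from the separated molecules, by 3.5 kcal/mol, and going from the gas phase to the SMD (solvation model based on density) continuum model of acetonitrile at B3LYP-D3(BJ)/def2-SVP, in electronic energy, raises the barrier, counted from the separated molecules, by 3.2 kcal/mol.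

Where does the step lead? The path ends on a reaction energy of -56.5 kcal/mol in electronic energy between the minima at the two ends of the path at B3LYP-D3(BJ)/def2-SVP in the gas phase. The same minima yield a reaction energy of -49.9 kcal/mol in electronic energy between the minima at the two ends of the path at ωB97M-V/def2-TZVP//B3LYP-D3(BJ)/def2-SVP in the gas phase. The relaxed partners yield a reaction energy of -55.9 kcal/mol in electronic energy between the separate, relaxed molecules of the two sides at ωB97M-V/def2-TZVP//B3LYP-D3(BJ)/def2-SVP in the gas phase. The blind forecast of -42.0 kcal/mol for the reaction energy in electronic energy between the separate, relaxed molecules of the two sides at ωB97M-V/def2-TZVP//B3LYP-D3(BJ)/def2-SVP in the gas phase came out 13.9 kcal/mol too high.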